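`C[C:3]#[N+:7][C-:2](C#N)[CH:5]=[C:8](C)[CH3:6]>>C/[CH:3]=[N:7]/[C:2](C#N)=[CH:5]\[C:8](C)=[CH2:6]`

`C[C:3]#[N+:7][C-:2](c1ccco1)[CH:5]=[C:8](C)[CH3:6]>>C/[CH:3]=[N:7]/[C:2](c1ccco1)=[CH:5]\[C:8](C)=[CH2:6]`

The two reactions drawn here belong to one class: read from left to right, each is a [1,6] shift of hydrogen from a methyl group, cis to the dipole on the far carbon of the vinyl group, to the nitrile carbon of a C-vinyl nitrile ylide, giving a 2-azatriene.

The cyano member and the 2-furyl member differ at a single position: C2 carries a cyano group in the first and a 2-furyl ring in the second. Each reactant is a nitrile ylide. C3 bears a methyl group and is drawn with a triple bond to N7, which carries the formal positive charge. C2 carries the formal negative charge and is bonded to N7, to the varied group and to the vinyl carbon C5. C5 is double-bonded to C8, which bears two methyl groups, and C6 is the carbon of one of these. In both members, the H6-C6 bond breaks and the H6-C3 bond forms. C6-C8 rises to a double bond, C5-C2 rises to a double bond, and C8-C5 drops to a single bond. The varied group sits on C2, an atom that is part of neither the bond that forms nor the bond that breaks; C2 is joined through N7 to C3, the atom that receives H6. In each product, C3 has a double bond to N7 and bears the former H6 and its methyl group, while C2 retains the cyano group or the 2-furyl ring.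

One set of geometries, from B3LYP-D3(BJ)/def2-SVP, serves both levels; electronic energy and the gas phase apply to every barrier here; the two barriers have the same kind of zero: the reactant at its lowest located minimum; no lower barrier is named where the two lie within 1.0 kcal/mol. The barriers at B3LYP-D3(BJ)/def2-SVP are 12.4 kcal/mol for the cyano member and 11.2 kcal/mol for the 2-furyl member; between the two lies a gap of 1.2 kcal/mol, the 2-furyl member being the lower. For the cyano member the barrier at B3LYP-D3(BJ)/def2-TZVP is 13.2 kcal/mol, for the 2-furyl member it is 12.4 kcal/mol, a gap of 0.8 kcal/mol: too close to call. The barriers move by +0.8 kcal/mol for the cyano member and by +1.2 kcal/mol for the 2-furyl member between B3LYP-D3(BJ)/def2-SVP and B3LYP-D3(BJ)/def2-TZVP: the gap (the 2-furyl member's barrier less the cyano member's) goes from -1.2 kcal/mol to -0.8 kcal/mol and so moves by 0.4 kcal/mol. With 123 pairs of 113 reactions of this class counted, a single barrier moves by a median of 1.3 kcal/mol, the gap of a pair by a median of 0.3 kcal/mol, signs left aside; eight of ten gaps stay within 0.6 kcal/mol; of the 40 pairs with a called gap at B3LYP-D3(BJ)/def2-SVP the order is the same at B3LYP-D3(BJ)/def2-TZVP for 31, the other way round for none and too close to call for 9; the class's count takes in this pair too. If a further pair of this class is in question, carry the gap over from B3LYP-D3(BJ)/def2-SVP to B3LYP-D3(BJ)/def2-TZVP unchanged and allow 0.6 kcal/mol, which covers eight cases of ten; against a gap's 0.3 kcal/mol, a barrier's own median move is 1.3 kcal/mol: twice as much or more; none of these numbers says how accurate either level is. With 0.4 kcal/mol, the move of this pair's gap lies within the allowance of 0.6 kcal/mol; the order of the two is called at B3LYP-D3(BJ)/def2-SVP and too close to call at B3LYP-D3(BJ)/def2-TZVP.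

How often such an estimate holds was counted on some computed cases of the class; for further cases it may hold less often.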